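`C/[CH:1]=[C:2](C)/[CH:9]=[CH:7]\N`

Four carbon atoms, C1, C2, C9 and C7, make up the ring of reacting atoms at the saddle point of this step, and every bond that changes lies among them. In the open-chain reactant `C/[CH:1]=[C:2](C)/[CH:9]=[CH:7]\N` these atoms stand in a row. C1 bears a methyl group and is doubly bonded to C2, which bears a methyl group of its own. C2 is singly bonded to C9, and C9 is doubly bonded to C7, the carbon that holds the amino group. In the product `C[CH:1]1[CH:7](N)[CH:9]=[C:2]1C` the two ends of that row are joined. The bond C7-C1 forms and closes a cyclobutene. Within the same step C2-C1 drops to a single bond, C2-C9 rises to a double bond, and C9-C7 drops to a single bond. One bond forms, none breaks, and the three others change their order.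

The structures as drawn show which bonds change; they leave the energies open. How high is the barrier to this ring closure? Does the ring lie above or below the open chain? And how far does either number depend on the level at which it is evaluated? The saddle point and the minima on both sides were optimised at B3LYP-D3(BJ)/def2-SVP, and every other level discussed below is a single point on those geometries. A convention is needed at this stage: unless something else is named, an energy here is an electronic energy at B3LYP-D3(BJ)/def2-SVP in the gas phase, and a barrier is counted from the minimum at the reactant end of the path.

At the geometry's own level the ring closure has a barrier in electronic energy above the minimum at the reactant end of the path at B3LYP-D3(BJ)/def2-SVP in the gas phase that comes to 48.5 kcal/mol. It is accompanied by a 13.5 kcal/mol reaction energy in electronic energy between the minima at the two ends of the path at B3LYP-D3(BJ)/def2-SVP in the gas phase.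

What does the same step cost once the dispersion term is left out of the level's name? The calculation then yields a barrier in electronic energy above the minimum at the reactant end of the path at B3LYP/def2-SVP//B3LYP-D3(BJ)/def2-SVP in the gas phase that comes to 49.4 kcal/mol, with a 13.8 kcal/mol reaction energy in electronic energy between the minima at the two ends of the path at B3LYP/def2-SVP//B3LYP-D3(BJ)/def2-SVP in the gas phase. Set against the geometry's own level, going from B3LYP-D3(BJ)/def2-SVP to B3LYP/def2-SVP//B3LYP-D3(BJ)/def2-SVP, in electronic energy in the gas phase, moves the barrier, counted from the minimum at the reactant end of the path, by 0.9 kcal/mol, which counts as about the same.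

The two remaining levels share another basis set. For the one taken up next, the computed values are a barrier in electronic energy above the minimum at the reactant end of the path at M06-2X/def2-TZVP//B3LYP-D3(BJ)/def2-SVP in the gas phase that comes to 51.1 kcal/mol and an 11.6 kcal/mol reaction energy in electronic energy between the minima at the two ends of the path at M06-2X/def2-TZVP//B3LYP-D3(BJ)/def2-SVP in the gas phase. As for the shift, going from B3LYP-D3(BJ)/def2-SVP to M06-2X/def2-TZVP//B3LYP-D3(BJ)/def2-SVP, in electronic energy in the gas phase, raises the barrier, counted from the minimum at the reactant end of the path, by 2.6 kcal/mol.

The remaining level assigns the ring closure a barrier in electronic energy above the minimum at the reactant end of the path at ωB97M-V/def2-TZVP//B3LYP-D3(BJ)/def2-SVP in the gas phase that comes to 49.9 kcal/mol, alongside a 9.6 kcal/mol reaction energy in electronic energy between the minima at the two ends of the path at ωB97M-V/def2-TZVP//B3LYP-D3(BJ)/def2-SVP in the gas phase. Here, going from B3LYP-D3(BJ)/def2-SVP to ωB97M-V/def2-TZVP//B3LYP-D3(BJ)/def2-SVP, in electronic energy in the gas phase, raises the barrier, counted from the minimum at the reactant end of the path, by 1.4 kcal/mol.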